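Exam question: for the reaction `CC[CH:1](CC)[C:7](=O)[N:2]=[N+:5]=[N-:3]>>CC[CH:1](CC)[N:2]=[C:7]=O.[N:5]#[N:3]`, which bonds change, how high is the barrier, and how do the changes run along the path from the reactant end to the product end?

Three bonds are made or broken: C1-N2 forms, C1-C7 breaks and N2-N5 breaks. Two further bonds stay in place and change their order: C7-N2 rises to a double bond, and N5-N3 rises to a triple bond.

In the reactant `CC[CH:1](CC)[C:7](=O)[N:2]=[N+:5]=[N-:3]`, C1 is the carbon that bears one hydrogen and two ethyl groups. It is joined to the carbonyl carbon C7, and C7 carries the azide chain through N2, with N5 in the middle of that chain and N3 at its end. The chain holds the formal charges, plus on N5 and minus on N3. One reactant gives two products. In the first, `CC[CH:1](CC)[N:2]=[C:7]=O`, C1 is joined to N2, and N2 is joined to C7, which keeps its oxygen. The second, `[N:5]#[N:3]`, is made of N5 and N3 alone, and the formal charges are gone from both products. C1 thus changes its partner from C7 to the neighbouring N2 and takes its two ethyl groups along. Within those ethyl groups nothing forms or breaks.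

The step drawn here, read from left to right, is a Curtius rearrangement.

Each bond is followed along the path by its length and its bond order, where the bond orders are of Wiberg's kind, in the IAO basis and the charges are IAO charges. Three things are open. How high is the barrier of the step? Where on the path does the transition state lie? And do the bonds change together or one after the other?

For the heights, energies are given in electronic energy at B3LYP-D3(BJ)/def2-SVP in the gas phase, unless something else is named, and a barrier is counted from the minimum at the reactant end of the path.

Start with the saddle point. The transition state lies at 22% of the stretch of the path in which the bonds change, and judged by how far the bond changes have come, the transition state is early. The atoms to look at there are C1, with its old partner C7 and its new partner N2, and then N2, with the departing N5. At 22% of the stretch of the path in which the bonds change the electronic energy at B3LYP-D3(BJ)/def2-SVP in the gas phase is 33.4 kcal/mol above the minimum at the reactant end of the path, with C1-N2 at 2.21 Å (bond order 0.15), C1-C7 at 1.60 Å (0.76), N2-N5 at 1.79 Å (0.49).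

For the barrier of the step, the calculation gives a 33.4 kcal/mol barrier in electronic energy above the minimum at the reactant end of the path at B3LYP-D3(BJ)/def2-SVP in the gas phase. Beside it stands a 25.6 kcal/mol barrier in electronic energy above the minimum at the reactant end of the path at ωB97M-V/def2-TZVP//B3LYP-D3(BJ)/def2-SVP in the gas phase.

That leaves the sequence of the bond changes. Along the path the bonds change in one stage. Within the path, along the path C1-N2 lags behind N2-N5, and along the path C1-C7 lags behind N2-N5.

One more place on the path remains to be read, in the last part of the stretch. What has become of the link between C1 and N2, and what is left of C1-C7 and N2-N5?

At 98% of the stretch of the path in which the bonds change the electronic energy at B3LYP-D3(BJ)/def2-SVP in the gas phase is 28.0 kcal/mol below the minimum at the reactant end of the path, with C1-N2 at 1.52 Å (bond order 0.87), C1-C7 at 2.15 Å (0.05), N2-N5 at 2.79 Å (0.01). At 98% of that stretch the path is not yet at its end: the energy there lies 19.5 kcal/mol above the minimum at the product end of the path. The step has a -47.5 kcal/mol reaction energy in electronic energy between the minima at the two ends of the path at B3LYP-D3(BJ)/def2-SVP in the gas phase. With the geometries unchanged, a better level, ωB97M-V/def2-TZVP, gives this step a reaction energy of -55.0 kcal/mol.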